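The forecaster had the two structures, the list of bonds that change, the level, the medium and the question. It had seen nothing of the calculation. So I start where it started, with the drawings.

Partner A is `C[c:1]1[n:6][n:7][cH:9][n:11][n:5]1`, which bears C1, N5, N6, N7, C9 and N11, and partner B is `[CH2:3]=[CH:10]C1CCC1`, which bears C3 and C10. Partner A has a ring of six atoms, four nitrogens and two carbons. C1 carries the methyl group. C9 carries a hydrogen. Partner B is an alkene with a four-membered carbon ring on it. C10 carries that cyclobutyl group, and C3 is the terminal methylene.

Now the bonds. Two bonds form, C1-C10 and C9-C3. C10-C3 drops to a single bond. N5-N11 and N6-N7 rise to double bonds. The product is a bicycle with C1 and C9 at its bridgeheads.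

I take the forecaster's reasoning one question at a time, beginning with the barrier. The forecaster reasoned that the ring would be the acceptor and the alkene the donor. It reasoned that an alkene with one alkyl group would be a weak donor. It thought the methyl group would slightly raise the empty orbital of the ring. The forecaster inferred its barrier from those two points.

Next, the two distances. The forecaster reasoned that C9-C3 would be the shorter bond at the transition state. It argued that the terminal methylene should have the largest donor coefficient. It thought C9 should be the more electrophilic and more accessible ring carbon because it lacks a substituent. It expected C1-C10 to stay longer to keep the methyl and cyclobutyl groups apart.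

Last, the look of the transition state. The forecaster reasoned that the two new carbon-carbon bonds would make the step strongly exothermic. It concluded that the transition state should come early with both forming bonds still long.

That is the whole forecast. I turn to the calculation and settle one convention before anything else: barriers are counted from the complex of the two partners; unless something else is named they are given in electronic energy, in the gas phase, at ωB97M-V/def2-TZVP//B3LYP-D3(BJ)/def2-SVP. One fact about the path comes next. Along the path the bonds change in one stage.

How high is the climb? The computed path has a barrier in electronic energy above the complex of the two partners at ωB97M-V/def2-TZVP//B3LYP-D3(BJ)/def2-SVP in the gas phase that comes to 17.9 kcal/mol. The blind forecast of 22.0 kcal/mol for the barrier in electronic energy above the complex of the two partners at ωB97M-V/def2-TZVP//B3LYP-D3(BJ)/def2-SVP in the gas phase came out 4.1 kcal/mol too high. Across the whole path stands a reaction energy of -21.5 kcal/mol in electronic energy between the minima at the two ends of the path at ωB97M-V/def2-TZVP//B3LYP-D3(BJ)/def2-SVP in the gas phase.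

What about the frontier orbitals of the separate partners? The calculation places the HOMO of partner B at -6.9 eV at B3LYP-D3(BJ)/def2-SVP and the LUMO of partner A at -3.0 eV at B3LYP-D3(BJ)/def2-SVP. The gap from the HOMO of partner A to the LUMO of partner B at B3LYP-D3(BJ)/def2-SVP, 6.9 eV, is larger than the gap from the HOMO of partner B to the LUMO of partner A at B3LYP-D3(BJ)/def2-SVP, 3.9 eV.

Now the geometry of the saddle point, one bond at a time. The optimised structure has C1-C10 at 2.26 Å at the transition state. For this bond, the forecast of 2.38 Å for C1-C10 came out 0.12 Å too long, which counts as a hit. The other forming bond appears as C9-C3 at 2.07 Å. The forecast of 2.17 Å for C9-C3 came out 0.10 Å too long, which counts as a hit. For scale, I set beside these C1-C10 at 1.58 Å at the product end of the path and C9-C3 at 1.55 Å.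

I need one definition before going on: by bond order is meant the Wiberg bond order in the IAO basis, by charge the IAO charge, at B3LYP-D3(BJ)/def2-SVP. How far have the bonds changed at the saddle point? The two new bonds carry a bond order of 0.31 for C1-C10 at the transition state and a bond order of 0.41 for C9-C3. The old alkene bond shows a bond order of 1.49 for C10-C3. In the ring, the nitrogen-nitrogen bonds show a bond order of 1.59 for N5-N11 and a bond order of 1.61 for N6-N7. Around C1 I read a bond order of 1.24 for C1-N5 and a bond order of 1.23 for C1-N6. Around C9 I read a bond order of 1.23 for N11-C9 and a bond order of 1.21 for N7-C9.

I put those on a common scale. C1-C10 has covered 34% of the way to its product bond order, and C9-C3 has covered 43% of the way to its product bond order. The saddle point has a synchronicity of 0.88 at the transition state. On average the two forming bonds stand at 39% of their change in bond order at the transition state. As to its place on the path, the blind forecast that the transition state would be early holds: this is an early transition state.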